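What becomes of the atoms in `C/[N:8]=[CH:4]/O.C=[N:1][CH:9](C)C>>C=[N:1][CH:4](O)[N:8](C)[CH:9](C)C`, and how high is the barrier of this step?

Start with what sits on the reacting atoms as drawn. C4 carries a hydroxyl group and a hydrogen, and a double bond joins it to N8, which carries a methyl group. In the other molecule, N1 carries a methylene end through a double bond of its own, and a single bond joins it to C9, which bears two methyl groups and a hydrogen. Two carbon-nitrogen bonds form, a carbon-nitrogen bond breaks and a carbon-nitrogen double bond becomes a single bond: this pattern the step shares with the other members of its class, steps that start from two molecules, all from a public data set, all recomputed at one level. The sorting looks at the changing bonds and at which of them share an atom, at nothing beyond in the molecules; the members hold up to 10 non-hydrogen atoms.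

The molecule that holds C4 is an imine with a hydroxyl group on its carbon, and the one that holds N1 is an imine with an isopropyl group on its nitrogen. All the species are neutral as drawn, with no formal charge on any atom. N1-C4 forms, and this joins the two molecules at the carbon that bears the hydroxyl group. The isopropyl group trades N1 for N8: C9-N1 breaks and C9-N8 forms. C4-N8 drops to a single bond. At the saddle point the four atoms N1, C4, N8 and C9 form a ring. In the product, C4 bears the hydroxyl group, a hydrogen and two nitrogens, N8 bears three carbons, and N1 bears C4 where C9 stood.

The two barriers are taken from the separated molecules; one level serves throughout, B3LYP-D3(BJ)/def2-SVP, for geometries and harmonic frequencies too; free energies are for ideal gases at 1 atm each, 298.15 K; in this class two molecules meet at the saddle point. Three terms lead from the electronic barrier to the free energy of activation: zero-point energy, thermal enthalpy, and minus the temperature times the entropy, each as a change. The electronic barrier of this step, 71.5 kcal/mol, becomes 84.0 kcal/mol in free energy: the correction amounts to +12.5 kcal/mol. At the saddle point the two partners travel and tumble as one body; the free motion that is lost shows in the entropy term, +13.2 kcal/mol by itself. Four in five of 102 counted steps of the class show a correction from +12.0 kcal/mol to +15.1 kcal/mol, median +13.9 kcal/mol; this step's correction lies inside that range. With only the electronic barrier of a further step in hand: add 13.9 kcal/mol, keep 1.9 kcal/mol as margin; at least four of five counted steps lay inside. Here: 71.5 kcal/mol plus 13.9 kcal/mol makes 85.4 kcal/mol, against 84.0 kcal/mol computed: 1.4 kcal/mol apart, inside the margin. B3LYP-D3(BJ)/def2-SVP puts this step's electronic barrier too low: on the same geometries ωB97M-V/def2-TZVP gives 79.2 kcal/mol.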